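The cyclopentyl member is drawn as `C[C:3]#[CH:7].C1CCC([S:2][OH:4])C1>>C[C:3](=[CH2:7])[S@:2](C1CCCC1)=[O:4]`, and the 2-fluorophenyl member as `C[C:3]#[CH:7].Fc1ccccc1[S:2][OH:4]>>C[C:3](=[CH2:7])[S@:2](c1ccccc1F)=[O:4]`. Each of the two reactions drawn here, read from left to right, is a syn addition of a sulfenic acid to an alkyne over five centres, giving the vinyl sulfoxide.

In both reactions the alkyne is propyne: its triple bond joins the terminal carbon C7, which carries one hydrogen, to the internal carbon C3, which carries the methyl group. The other molecule in both is a sulfenic acid, in which sulfur S2 is bonded to oxygen O4 and O4 carries hydrogen H4. The bond changes are the same in the two members. O4-H4 breaks, and H4 moves to the terminal carbon, where C7-H4 forms. C3-S2 forms at the internal carbon, and the triple bond C7-C3 drops to a double bond. The sulfur-oxygen link stays and is drawn as a double bond in the product. The one group changed is the substituent on sulfur. In the cyclopentyl member it is a saturated five-membered carbon ring; in the 2-fluorophenyl member it is a benzene ring with fluorine on the carbon next to the point of attachment. Either group is bonded through a ring carbon directly to S2, an atom that gains a bond to C3. The products are vinyl sulfoxides: C3 bears the methyl group and S2, and C7 is a methylene end.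

The geometries come from B3LYP-D3(BJ)/def2-SVP for both kinds of energy, the harmonic frequencies from the same level; a barrier means, for both members, the height above the separated molecules; the level B3LYP-D3(BJ)/def2-SVP and the gas phase hold for every barrier here; gaps of 1.0 kcal/mol or less are left uncalled; the zero-point-corrected energy is the electronic energy plus the zero-point energy of the harmonic vibrations. The barriers in electronic energy are 7.5 kcal/mol for the cyclopentyl member and 6.6 kcal/mol for the 2-fluorophenyl member; with 0.9 kcal/mol between the two, the barriers are too close to call. In the zero-point-corrected energy the calculation gives 6.1 kcal/mol for the cyclopentyl member and 4.9 kcal/mol for the 2-fluorophenyl member; between the two lies a gap of 1.2 kcal/mol, the 2-fluorophenyl member being the lower. From electronic energy to the zero-point-corrected energy the cyclopentyl member's barrier moves by -1.4 kcal/mol and the 2-fluorophenyl member's by -1.7 kcal/mol; the gap, the 2-fluorophenyl member's barrier less the cyclopentyl member's, goes from -0.9 kcal/mol to -1.2 kcal/mol: a move of 0.3 kcal/mol. With 208 pairs of 166 reactions of this class counted, the sizes of the moves have these medians: 1.3 kcal/mol for a barrier, 0.2 kcal/mol for a gap; for eight of ten gaps the move is 0.4 kcal/mol or less; of the 96 pairs whose gap is called in electronic energy, the order is kept in the zero-point-corrected energy by 91, turned round by none and too close to call for 5; this pair is one of those counted. For a further pair of this class, take the gap in electronic energy as the estimate of the gap in the zero-point-corrected energy, usually to within 0.4 kcal/mol; the barriers themselves move at least twice as far: 1.3 kcal/mol in the median against 0.2 kcal/mol; none of these numbers says how accurate the harmonic treatment is. Here the gap moves by 0.3 kcal/mol and so lies within the 0.4 kcal/mol that eight of ten keep; the order of the two is too close to call in electronic energy and called in the zero-point-corrected energy, with the 2-fluorophenyl member the lower.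

How often such an estimate holds was counted on some computed cases of the class; for further cases it may hold less often.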